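Take `C/[CH:2]=[N+:1](\[O-:5])[CH3:4]>>C/[CH:2]=[N:1]\[O:5][CH3:4]`: must C4-O5 be made and C4-N1 be broken here, and what barrier does this step have?

A carbon-oxygen bond forms and a carbon-nitrogen bond breaks: this pattern the step shares with the other members of its class, steps that start from one molecule, all from a public data set, all recomputed alike. Membership goes by the changing bonds and by which of them share an atom, not by what else the molecule bears; the largest member has 10 non-hydrogen atoms.

C4-O5 is the bond to make and C4-N1 is the bond to break. C4 is a methyl carbon bearing three hydrogens, and it is the atom that the two bonds share. The reactant is a nitrone with five non-hydrogen atoms: C2, N1, O5, C4 and one unlabelled methyl carbon. Its nitrogen N1 carries a formal positive charge and has three neighbours: C4, the oxygen O5, and C2, to which it is joined by a double bond. O5 is joined to N1 by a single bond, has no other neighbour and carries a formal negative charge. C2 bears one hydrogen and the unlabelled methyl group. The other ends of the two changing bonds, N1 and O5, are neighbours. The product is an oxime ether with no formal charge on any atom: the new C4-O5 bond makes O5 the link between N1 and the methyl carbon C4, and N1, with C4-N1 lost, has two neighbours, C2 and O5. Reactant and product contain the same atoms, so the two are isomers.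

Gas phase, electronic energies, barriers from the minimum at the reactant end of the path; the geometries come from B3LYP-D3(BJ)/def2-SVP. 75.0 kcal/mol at B3LYP/def2-SVP, 75.4 kcal/mol at B3LYP-D3(BJ)/def2-SVP: this step's barrier moves by +0.4 kcal/mol between the two. Over 145 steps of the class, computed alike, that change has a median of +0.8 kcal/mol; its middle eight tenths run from +0.2 kcal/mol to +1.2 kcal/mol: this step lies inside that span. For a next step computed alike expect the barrier at B3LYP-D3(BJ)/def2-SVP within 0.6 kcal/mol of its barrier at B3LYP/def2-SVP plus the class's median: of the steps counted, eight of ten or more bear that out. Two distances for this step: 0.4 kcal/mol between its barriers at B3LYP/def2-SVP and at B3LYP-D3(BJ)/def2-SVP as they stand, 0.4 kcal/mol once the median is added (75.8 kcal/mol): the latter is within the allowance. This step is itself among the 145 steps counted.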